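Notes to self on the acetyl shift, forecast against calculation. The forecaster could see the two drawn structures, `C[C:4](=O)[CH:7](C)/[CH:1]=[CH:8]\N` and `C[C:4](=O)[CH:8](N)/[CH:1]=[CH:7]/C`, the list of bonds that change, the level and the medium. It could see no energy, no length and no bond order from the calculation.

What the drawings say on their own. The carbonyl carbon C4 sits on C7 in the reactant and on C8 in the product. C7-C4 breaks and C4-C8 forms. C7 carries a methyl group, C8 carries the amino group, and C1 stands between them. The double bond drawn between C1 and C8 in the reactant is drawn between C1 and C7 in the product. The reacting atoms C4, C7, C1 and C8 close a ring of four atoms at the transition state.

Now the forecaster's reasoning, kept short. The forecaster reasoned that a thermal shift of this kind across a three-carbon frame should be intrinsically difficult. It expected a stretched geometry with the migrating carbon bridging both ends of the frame. The forecaster thought that the amino group would feed electron density into the terminus about to bond to C4. It expected the methyl group to help the other terminus somewhat. The carbonyl group was thought to help the migrating carbon accept density. The forecaster concluded that these groups should ease the shift, but that the ring with its two partial bonds should still cost a lot. For the lengths, the forecaster argued that the two carbon termini should act much alike, so that both partial bonds should be stretched past ordinary single bonds and come out close to each other, the forming one expected to be a touch the longer. For the position, the forecaster judged that the two ends of the path should be about equally stable, so that the saddle point should lie in the middle.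

On to the optimised structures, geometry to begin with. As reference points, the breaking bond starts with C7-C4 measuring 1.54 Å at the reactant end of the path, and the new bond ends with C4-C8 measuring 1.55 Å at the product end of the path. At the saddle point the calculation finds C4-C8 measuring 2.20 Å at the transition state. On that distance, the forecast of 2.18 Å for C4-C8 came out 0.02 Å too short, which counts as a hit. The other partial bond of the ring shows C7-C4 measuring 2.28 Å. The forecast of 2.12 Å for C7-C4 came out 0.16 Å too short. The guess that the forming bond would be a touch the longer did not hold: the breaking bond is the longer of the two. The saddle point itself has a single imaginary frequency of 236i cm-1; within that mode, C7-C4 makes up 55% of the stretching of the two forming and breaking bonds in the imaginary mode.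

Next question: how far has each bond come? A convention for my later self: bond orders are Wiberg bond orders in the IAO basis and charges are IAO charges, at B3LYP-D3(BJ)/def2-SVP. The two partial bonds to C4 show a C4-C8 bond order of 0.25 at the transition state and a C7-C4 bond order of 0.24. Translated into progress, C4-C8 has covered 26% of the way to its product bond order, while C7-C4 has covered 77% of the way to its product bond order. The average is the thing to note down: the two forming and breaking bonds have made 51% of their change in bond order on average. Regarding where the saddle point lies on the path, the blind forecast that the transition state would be central holds: the saddle point is central.

Finally the energies, again with the convention up front: barriers are counted from the minimum at the reactant end of the path; unless something else is named they are given in electronic energy, in the gas phase, at ωB97M-V/def2-TZVP//B3LYP-D3(BJ)/def2-SVP. The two minima are separated by a 5.0 kcal/mol reaction energy in electronic energy between the minima at the two ends of the path at ωB97M-V/def2-TZVP//B3LYP-D3(BJ)/def2-SVP in the gas phase. At this level, the two ends lie further apart in energy than the forecaster had guessed. For the climb, the geometry level itself gives a barrier of 59.9 kcal/mol in electronic energy above the minimum at the reactant end of the path at B3LYP-D3(BJ)/def2-SVP in the gas phase. A single point with the second functional yields a barrier of 64.6 kcal/mol in electronic energy above the minimum at the reactant end of the path at M06-2X/def2-TZVP//B3LYP-D3(BJ)/def2-SVP in the gas phase. The reference value of these notes is a barrier of 66.9 kcal/mol in electronic energy above the minimum at the reactant end of the path at ωB97M-V/def2-TZVP//B3LYP-D3(BJ)/def2-SVP in the gas phase. For the height of the climb, the blind forecast of 40.0 kcal/mol for the barrier in electronic energy above the minimum at the reactant end of the path at ωB97M-V/def2-TZVP//B3LYP-D3(BJ)/def2-SVP in the gas phase came out 26.9 kcal/mol too low.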